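`Cl[C:6]([CH:5]=[CH2:1])=[CH2:3].Brc1ccc(C[CH:7]=[O:8])cc1`

Take a look at what is drawn before you reach for any energy. On the first molecule the chlorine sits on C6, which is bonded to the methylene end C3 and to C5, and C5 leads on to the other methylene end, C1. On the second molecule the carbonyl carbon C7 bears a hydrogen and a methylene link to a benzene ring with a bromine on it.

Here is the step as drawn: `Cl[C:6]([CH:5]=[CH2:1])=[CH2:3].Brc1ccc(C[CH:7]=[O:8])cc1>>Cl[C:6]1=[CH:5][CH2:1][O:8][C@H:7](Cc2ccc(Br)cc2)[CH2:3]1`.

As drawn, from left to right, this step is a hetero-Diels-Alder reaction of a diene with a heterodienophile.

What has to change? Two bonds form, C3-C7 and C1-O8. C3-C6 drops to a single bond, C5-C1 drops to a single bond and C7-O8 drops to a single bond, while C6-C5 rises to a double bond. The product is a six-membered ring holding one oxygen.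

How high should the barrier be? The forecaster reasoned that a carbonyl is a reluctant partner for a neutral diene with no acid to polarize it. It judged that the chlorine would do little to lower the barrier. It thought that the aryl group was out of conjugation with the carbonyl and would not activate it. The forecaster concluded that the barrier would be that of an unassisted step. And the energy of the whole step? It reasoned that swapping pi bonds for sigma bonds would release energy. It thought that the strong carbonyl pi bond would keep the gain smaller than in an all-carbon case.

Now you need a convention. Unless the sentence names something else, read every energy as electronic energy at ωB97M-V/def2-TZVP on geometries from B3LYP-D3(BJ)/def2-SVP in the gas phase and every barrier as measured from the separated molecules.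

For the separated pair, the calculation finds a 23.0 kcal/mol barrier at ωB97M-V/def2-TZVP//B3LYP-D3(BJ)/def2-SVP in the gas phase, in electronic energy, above the separated molecules. The blind forecast of 31.0 kcal/mol for the barrier in electronic energy above the separated molecules at ωB97M-V/def2-TZVP//B3LYP-D3(BJ)/def2-SVP in the gas phase turned out 8.0 kcal/mol too high.

Now start the count at the complex that the two partners form. From there you read a 28.0 kcal/mol barrier at ωB97M-V/def2-TZVP//B3LYP-D3(BJ)/def2-SVP in the gas phase, in electronic energy, above the complex of the two partners. How far apart do the two zeros lie? Counted from the complex of the two partners the barrier in electronic energy at B3LYP-D3(BJ)/def2-SVP in the gas phase is 7.6 kcal/mol higher than counted from the separated molecules. Keep basis-set superposition in mind: with a double-zeta basis, partners that sit close use each other's basis functions, so the complex and the saddle point both come out a few kcal/mol too low relative to the separated molecules.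

What happens when you keep the structures and change the level? Level after level on the same structures (the saddle point and the minima on both sides, from B3LYP-D3(BJ)/def2-SVP), the barrier in electronic energy above the separated molecules in the gas phase reads 17.2 kcal/mol at B3LYP-D3(BJ)/def2-SVP, 15.7 kcal/mol at B3LYP-D3(BJ)/6-31G(d), 19.3 kcal/mol at M06-2X/6-31G(d), 17.8 kcal/mol at PBE0-D3(BJ)/def2-TZVP and 23.0 kcal/mol at ωB97M-V/def2-TZVP. Take the shifts one at a time. Set against B3LYP-D3(BJ)/def2-SVP, B3LYP-D3(BJ)/6-31G(d)//B3LYP-D3(BJ)/def2-SVP lowers the barrier, counted from the separated molecules, by 1.5 kcal/mol; both barriers are in electronic energy in the gas phase. Next, set against B3LYP-D3(BJ)/def2-SVP, M06-2X/6-31G(d)//B3LYP-D3(BJ)/def2-SVP raises the barrier, counted from the separated molecules, by 2.1 kcal/mol; both barriers are in electronic energy in the gas phase. And then, set against B3LYP-D3(BJ)/def2-SVP, PBE0-D3(BJ)/def2-TZVP//B3LYP-D3(BJ)/def2-SVP moves the barrier, counted from the separated molecules, by 0.6 kcal/mol: the two values count as about the same; both barriers are in electronic energy in the gas phase.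

What does a continuum around the molecules do? Going from the gas phase to a conductor-like polarizable continuum model of acetonitrile at B3LYP-D3(BJ)/def2-SVP, in electronic energy, raises the barrier, counted from the separated molecules, by 2.8 kcal/mol, and going from the gas phase to the SMD (solvation model based on density) continuum model of acetonitrile at B3LYP-D3(BJ)/def2-SVP, in electronic energy, raises the barrier, counted from the separated molecules, by 2.3 kcal/mol. For the second medium, going from the gas phase to a conductor-like polarizable continuum model of toluene at B3LYP-D3(BJ)/def2-SVP, in electronic energy, raises the barrier, counted from the separated molecules, by 1.5 kcal/mol, and going from the gas phase to the SMD (solvation model based on density) continuum model of toluene at B3LYP-D3(BJ)/def2-SVP, in electronic energy, raises the barrier, counted from the separated molecules, by 1.2 kcal/mol.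

Where does the step lead? The path has a reaction energy of -25.0 kcal/mol at ωB97M-V/def2-TZVP//B3LYP-D3(BJ)/def2-SVP in the gas phase, in electronic energy, between the minima at the two ends of the path. It also has a reaction energy of -22.1 kcal/mol at B3LYP-D3(BJ)/def2-SVP in the gas phase, in electronic energy, between the minima at the two ends of the path. The step shows a reaction energy of -30.1 kcal/mol at ωB97M-V/def2-TZVP//B3LYP-D3(BJ)/def2-SVP in the gas phase, in electronic energy, between the separate, relaxed molecules of the two sides. The blind forecast of -18.0 kcal/mol for the reaction energy in electronic energy between the separate, relaxed molecules of the two sides at ωB97M-V/def2-TZVP//B3LYP-D3(BJ)/def2-SVP in the gas phase turned out 12.1 kcal/mol too high.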